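Which groups sit on and next to the reacting atoms in `CO[C@@:4]12[CH:2]=[CH:1][C@@H:7]([CH2:6][CH2:8]1)[C:10](C#N)=[CH:11]2>>CO[c:4]1[cH:2][cH:1][cH:7][c:10](C#N)[cH:11]1.[CH2:6]=[CH2:8]`?

The step drawn here, read from left to right, is a retro-Diels-Alder loss of an alkene from a bicyclooctadiene to an arene.

In the bicyclic reactant, C4 bears a methoxy group and C7 bears a hydrogen. These two bridgeheads are linked by three two-carbon bridges: C2 and C1, joined by a double bond; C11 and C10, joined by a double bond, with the cyano group on C10, next to C7; and C8 and C6, joined by a single bond.

Which bonds are cut? C4-C8 and C7-C6 break. The bridge of C8 and C6 leaves as ethylene, and C6-C8 rises to a double bond.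

What becomes of the other six carbons? C4, C2, C1, C7, C10 and C11 make up the six-membered ring of the arene, where C11 stands between the methoxy-bearing C4 and the cyano-bearing C10. In the reactant, C4-C2, C4-C11, C1-C7 and C7-C10 are drawn single, and C2-C1 and C10-C11 are drawn double; in the product, all six are ring bonds of the arene.

The zero of every barrier is the reactant at its lowest located minimum; every barrier here is an electronic energy at B3LYP-D3(BJ)/def2-SVP; no structure was relaxed in a solvent model: each such model acts on the gas-phase geometries as they are. The barrier of this step is 25.9 kcal/mol in the gas phase, 25.4 kcal/mol in a conductor-like polarizable continuum model of acetonitrile: the change of medium shifts the barrier by -0.5 kcal/mol. Among the steps counted for the class, 158 in all, this change of medium moves the barrier by -0.7 kcal/mol in the median; -1.2 kcal/mol to -0.1 kcal/mol covers eight of ten steps; this step, itself counted, lies within that span. Turning to a further step of this class, to get the barrier in the conductor-like model of acetonitrile, take 0.7 kcal/mol off the one in the gas phase; the margin that goes with the estimate is 0.6 kcal/mol (so far does the span reach from its median); no error of a continuum model is in that margin, only the spread of the shift; the margin of this class is larger than half of its median shift (0.6 kcal/mol against 0.7 kcal/mol): in eight of ten counted steps the barrier shifts the same way, by -1.2 kcal/mol at one end and -0.1 kcal/mol at the other. Worked through for this step, 25.9 kcal/mol less 0.7 kcal/mol equals 25.2 kcal/mol; the barrier computed in the conductor-like model of acetonitrile is 25.4 kcal/mol, so that 0.2 kcal/mol lies between the two, inside the margin; the barrier in the gas phase, left as it is, lies 0.5 kcal/mol from the value computed in the conductor-like model of acetonitrile. On the same geometries the more reliable ωB97M-V/def2-TZVP gives this step a gas-phase barrier of 33.2 kcal/mol.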